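`C[c:1]1[cH:5][cH:7]c(=O)o[cH:3]1.CC(C)(C)[C:8]#[CH:4]`

Start with the drawings. The ring partner `C[c:1]1[cH:5][cH:7]c(=O)o[cH:3]1` is a six-membered lactone with a methyl group on it. In that ring C7 sits next to the carbonyl carbon, C3 sits next to the ring oxygen, and C1, which carries the methyl group, stands between C3 and C5. The alkyne partner is terminal: C4 carries a hydrogen and C8 carries the group that is changed. That group is tert-butyl in `[CH:4]#[C:8]C(C)(C)C` and dimethoxyboryl in `[CH:4]#[C:8]B(OC)OC`. Nothing else differs between the two reactions. Two bonds form, C7-C8 and C3-C4, and C5-C1 rises to a double bond, while C4-C8 drops from a triple to a double bond and C5-C7 and C1-C3 drop to single bonds. The changed group therefore stands directly on a reacting atom, C8, which gains a bond to the ring.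

A chemist with only these drawings would look hard at that group. The forecaster reasoned that the empty orbital on boron would pull electron density out of the triple bond. It argued that this should bring the empty orbital of the alkyne closer to the filled orbital of the diene. The forecaster judged that the methoxy groups on boron would dampen this pull and still leave the group a net acceptor. The tert-butyl group was expected to raise the empty orbital of the alkyne slightly and to add repulsion as C8 approached C7. The forecaster expected the dimethoxyboryl member to have the lower barrier and guessed a size for the gap between the two.

The level is ωB97M-V/def2-TZVP//B3LYP-D3(BJ)/def2-SVP in the gas phase and the energies are given in electronic energy, unless something else is named; a barrier is counted from the separated molecules. As to the ranking of the two members, the blind forecast that the dimethoxyboryl member would have the lower barrier holds: the barrier in electronic energy above the separated molecules at ωB97M-V/def2-TZVP//B3LYP-D3(BJ)/def2-SVP in the gas phase for the tert-butyl member, 23.2 kcal/mol, is higher than that for the dimethoxyboryl member, 19.1 kcal/mol. The blind forecast of 4.0 kcal/mol for the gap by which the dimethoxyboryl member would lie below the other, both barriers taken in electronic energy above the separated molecules at ωB97M-V/def2-TZVP//B3LYP-D3(BJ)/def2-SVP in the gas phase, came out 0.1 kcal/mol too small, which counts as a hit. Going from one group to the other on C8, the barrier in electronic energy above the separated molecules at ωB97M-V/def2-TZVP//B3LYP-D3(BJ)/def2-SVP in the gas phase of the dimethoxyboryl member lies 4.1 kcal/mol below that of the tert-butyl member.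

Now for the transition states themselves. The charges are IAO charges and the bond orders are of Wiberg's kind, in the IAO basis, at B3LYP-D3(BJ)/def2-SVP. The group stands on C8, and the new bond at that carbon is C7-C8, with C3-C4 forming at the other end of the alkyne. For the boron compound, C3-C4 is further along than C7-C8 at the transition state of the dimethoxyboryl member. Across the pair, the two members are about the same in the mean share of their change in bond order that the two forming bonds have made, the charge on C7 and the charge on C3, all at the transition state. The transition state is early in both members. Next comes the question of how evenly the two new bonds develop, and here the synchronicity at the transition state of the dimethoxyboryl member, 0.66, is smaller than that at the transition state of the tert-butyl member, 0.78.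

Where does each reaction end up once the new ring is closed? In the calculation, the reaction energy in electronic energy between the separate, relaxed molecules of the two sides at ωB97M-V/def2-TZVP//B3LYP-D3(BJ)/def2-SVP in the gas phase for the tert-butyl member, -41.5 kcal/mol, is lower than that for the dimethoxyboryl member, -36.1 kcal/mol.

That leaves the two alkyne carbons at the transition state. On the carbon that carries the group, the charge on C8 at the transition state of the tert-butyl member, -0.01 e, is more positive than that at the transition state of the dimethoxyboryl member, -0.12 e. At the terminal end of the alkyne, the charge on C4 at the transition state of the dimethoxyboryl member, -0.20 e, is more positive than that at the transition state of the tert-butyl member, -0.24 e.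

Does the charge on C4 go along with the barrier here?

In this pair the lower barrier in electronic energy above the separated molecules at ωB97M-V/def2-TZVP//B3LYP-D3(BJ)/def2-SVP in the gas phase goes with the less negative charge on C4 at the transition state.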